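`CO[C-:6]([CH:2]=[CH2:1])[N+:9]#[C:3]C>>CO[C:6]1=[CH:2][CH2:1][C:3](C)=[N:9]1`

`C[C:3]#[N+:9][C-:6](c1cccnc1)[CH:2]=[CH2:1]>>C[C:3]1=[N:9][C:6](c2cccnc2)=[CH:2][CH2:1]1`

The two reactions shown share their class: either one, taken from left to right as drawn, is a 1,5-electrocyclisation of a C-vinyl nitrile ylide.

One group separates the two reactions: C6 bears a methoxy group in the methoxy member and a 3-pyridyl group in the 3-pyridyl member. The left-hand side of each reaction is an open-chain nitrile ylide. There C6 carries a formal negative charge and is bonded to N9, which carries a formal positive charge and is joined to C3 by a triple bond; C6 also bears a vinyl unit made up of C2 and C1. The right-hand side of each reaction is a neutral five-membered ring. That ring runs from C6 through C2, C1 and C3 to N9 and back to C6. One new bond, C3-C1, closes it, and no bond breaks. C2-C1 drops to a single bond, and C6-C2 rises to a double bond. The link between C3 and N9, triple on the left-hand side, is double on the right-hand side. The formal charges on C6 and N9 are gone. On both sides the varied group stands directly on C6, an atom whose bonds change: the methoxy group through its oxygen, the 3-pyridyl group through a ring carbon. On the left-hand side that atom is the charged carbon next to N9; on the right-hand side it is the ring carbon between N9 and C2.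

Lower means more negative or less positive, and a lower member is named only where the two differ by more than 1.0 kcal/mol; the structures of reactants and products were optimised once, at B3LYP-D3(BJ)/def2-SVP, and both levels use them; neither the kind of energy nor the medium changes: each number is an electronic reaction energy in the gas phase; a reaction energy is, for both members, the difference between the reactant and the product, each at its lowest located minimum, left-hand side subtracted from right-hand side. The reaction energies at B3LYP/def2-SVP are -44.9 kcal/mol (the methoxy member) and -42.8 kcal/mol (the 3-pyridyl member); the methoxy member's reaction energy is the lower of the two, by 2.1 kcal/mol. The methoxy member's reaction energy at B3LYP-D3(BJ)/def2-SVP amounts to -45.8 kcal/mol, the 3-pyridyl member's to -43.3 kcal/mol; the difference comes to 2.5 kcal/mol, and the lower value belongs to the methoxy member. The difference, the 3-pyridyl member's reaction energy less the methoxy member's, is itself a reaction energy: that of a formal exchange, the 3-pyridyl member's reaction run forwards and the methoxy member's run backwards. The methoxy member's reaction energy shifts by -0.9 kcal/mol between B3LYP/def2-SVP and B3LYP-D3(BJ)/def2-SVP; the 3-pyridyl member's shifts by -0.5 kcal/mol; that takes the difference from +2.1 kcal/mol to +2.5 kcal/mol: a change of 0.4 kcal/mol. Within the class (112 counted pairs from 98 reactions), a pair's difference changes by a median of 0.5 kcal/mol, against 0.9 kcal/mol for a reaction energy alone, both as sizes; in eight pairs out of ten the change is 1.0 kcal/mol or less; for the 85 pairs that can be ranked at B3LYP/def2-SVP, the ranking at B3LYP-D3(BJ)/def2-SVP is the same in 77, reversed in none and too close to call in 8; this pair is part of that count. In the case of one more pair from this class, carry the difference at B3LYP/def2-SVP over unchanged; eight times out of ten the difference at B3LYP-D3(BJ)/def2-SVP lies within 1.0 kcal/mol of that; of the 85 ranked pairs the ranking survives in 77; for a single reaction energy the median shift is 0.9 kcal/mol, above the difference's 0.5 kcal/mol yet under two times that; whether either level is right in itself, these counts do not say. The rule, applied to this pair, misses by 0.4 kcal/mol, within the 1.0 kcal/mol allowed; the ranking is the same both times: the methoxy member lies lower at B3LYP/def2-SVP and at B3LYP-D3(BJ)/def2-SVP.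

How often such an estimate holds was counted on some computed cases of the class; for further cases it may hold less often.

On the same geometries the more reliable ωB97M-V/def2-TZVP gives reaction energies of -54.4 kcal/mol for the methoxy member and -52.7 kcal/mol for the 3-pyridyl member.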